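`CC(=O)[CH:2]=[N+:5]=[N-:9].C[C:8](C1CC1)=[CH2:4]`

Let us start with the bonds, and you can follow them with a finger on the drawing. Two new bonds have to be made: C2-C8 forms and N9-C4 forms. Nothing is broken outright as drawn. The two partners are `CC(=O)[CH:2]=[N+:5]=[N-:9]` and `C[C:8](C1CC1)=[CH2:4]`, and what comes out is `CC(=O)[C@H:2]1[N:5]=[N:9][CH2:4][C@@:8]1(C)C1CC1`.

Read the labels with me. In the diazo ketone, C2 is the carbon that carries the acetyl group and one hydrogen; it is joined to N5, and N5 is joined to the end nitrogen N9. As drawn, N5 bears the positive formal charge and N9 the negative one. In the alkene, C4 is the methylene end, and C8 is the carbon that carries the methyl group and the cyclopropyl ring. So C2 goes to the carbon with two substituents, and N9 goes to the methylene end. What closes? A ring made of C2, N5, N9, C4 and C8, five atoms, and the reacting atoms form that same ring of five at the transition state, with the acetyl carbonyl group and the C2-N5 double bond beside it in the arrangement called s-trans. C8-C4 drops to a single bond in the product, and so does C2-N5. The double bond of the product ring lies between N5 and N9, and C2 and C8 are now stereocentres.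

What is open, then? How high is the barrier? Where on the path does the transition state lie? How far have the two new bonds come there?

Two conventions, and then we walk. On energies, what follows is electronic energy at B3LYP-D3(BJ)/def2-SVP in the gas phase wherever nothing else is named, with each barrier counted from the complex of the two partners. On the bonds, the bond orders are of Wiberg's kind, in the IAO basis.

Begin at the reactant end and look at the two gaps that have to close. In the calculation, at 3% of the stretch of the path in which the bonds change the electronic energy at B3LYP-D3(BJ)/def2-SVP in the gas phase is 12.3 kcal/mol above the complex of the two partners, with C2-C8 at 2.68 Å (bond order 0.05), N9-C4 at 2.52 Å (0.06).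

Where is the top? As computed, the transition state lies at 43% of the stretch of the path in which the bonds change. How is that position to be judged? Judged by how far the bond changes have come, the transition state is early. How far has each of the two new bonds come at that place? Here N9-C4 and C2-C8 are about equally far along at the transition state. Is there any stop on the way? By the computed profile, the path has a single stage.

Now go a little past the top and look at the same two distances and their bond orders again. There, at 50% of the stretch of the path in which the bonds change the electronic energy at B3LYP-D3(BJ)/def2-SVP in the gas phase is 23.1 kcal/mol above the complex of the two partners, with C2-C8 at 2.20 Å (bond order 0.43), N9-C4 at 2.05 Å (0.49).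

That leaves the height of the climb. The path's own top corresponds to a 23.8 kcal/mol barrier in electronic energy above the complex of the two partners at B3LYP-D3(BJ)/def2-SVP in the gas phase. On the same geometries the second method yields a 26.7 kcal/mol barrier in electronic energy above the complex of the two partners at ωB97M-V/def2-TZVP//B3LYP-D3(BJ)/def2-SVP in the gas phase.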